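Begin with the drawing: `N#C[C:6]1=[CH:5]C[CH:2]=[CH:7]1.COC[CH:1]=[S:8]>>COC[C@H:1]1[C@@H:5]2C[C@@H:2]([CH:7]=[C:6]2C#N)[S:8]1`. The five-membered carbon ring carries a cyano group on C6, next to C5, and C5 and C2 are the two ends of the diene. In the partner, C1 is doubly bonded to S8 and bears a methoxymethyl group. The other member, `N#C[C:6]1=[CH:5]C[CH:2]=[CH:7]1.c1coc([CH:1]=[S:8])n1>>N#C[C:6]1=[CH:7][C@H:2]2C[C@@H:5]1[C@@H:1](c1ncco1)[S:8]2`, has an oxazol-2-yl group on that same carbon, and everything else stays as drawn. Two bonds form, C5-C1 and C2-S8. C1-S8, C5-C6 and C2-C7 drop to single bonds, and C6-C7 rises to a double bond. The group that is changed therefore sits directly on an atom that gains a bond, and S8, the other reacting atom of the partner, is its neighbour once removed.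

What has to be known? Does the change of group touch the barrier at all, and in which direction? Does it act on the bond at its own carbon, on the bond at the sulfur, or on both?

Here the level is ωB97M-V/def2-TZVP//B3LYP-D3(BJ)/def2-SVP in the gas phase, energies are told in electronic energy and a barrier is measured from the separated molecules, save where something else is named. Now the change itself: from the oxazol-2-yl member to the methoxymethyl member the barrier in electronic energy above the separated molecules at ωB97M-V/def2-TZVP//B3LYP-D3(BJ)/def2-SVP in the gas phase goes down by 1.7 kcal/mol, from 2.9 kcal/mol to 1.2 kcal/mol.

That number alone says nothing about the saddle points, and those have to be inspected one bond at a time. Bond orders are Wiberg bond orders in the IAO basis, at B3LYP-D3(BJ)/def2-SVP.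

How long is C5-C1, the bond at the carbon that carries the group, in each member? C5-C1 at the transition state of the methoxymethyl member, 2.23 Å, is shorter than that bond at the transition state of the oxazol-2-yl member, 2.27 Å. And how far has that bond come? The share of its change in bond order that C5-C1 has made at the transition state of the oxazol-2-yl member, 34%, and that at the transition state of the methoxymethyl member, 34%, are about the same.

The sulfur end needs the same two questions. How long is C2-S8? C2-S8 at the transition state of the methoxymethyl member, 2.60 Å, is longer than that bond at the transition state of the oxazol-2-yl member, 2.43 Å. How far has it come? The share of its change in bond order that C2-S8 has made at the transition state of the oxazol-2-yl member, 39%, is larger than that at the transition state of the methoxymethyl member, 27%.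

How do the two new bonds stand to each other within the oxazol-2-yl member? At the transition state of the oxazol-2-yl member, C2-S8 and C5-C1 are about equally far along. And where on the path do the saddle points lie? The transition state is early in both members.

A barrier is only one end of the story, so the products need checking too. Where does each step end? The reaction energy in electronic energy between the separate, relaxed molecules of the two sides at ωB97M-V/def2-TZVP//B3LYP-D3(BJ)/def2-SVP in the gas phase for the oxazol-2-yl member, -32.7 kcal/mol, is higher than that for the methoxymethyl member, -37.5 kcal/mol.

What does the method used for the geometries give for the same pair? The barrier in electronic energy above the separated molecules at B3LYP-D3(BJ)/def2-SVP in the gas phase for the methoxymethyl member, -5.4 kcal/mol, is lower than that for the oxazol-2-yl member, -1.7 kcal/mol.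

Does the barrier go with a distance at the transition state in this pair?

In this pair the lower barrier in electronic energy above the separated molecules at ωB97M-V/def2-TZVP//B3LYP-D3(BJ)/def2-SVP in the gas phase goes with the longer C2-S8 distance at the transition state.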